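Which bonds change in this molecule, and how high is the barrier of its step?

Let us read the groups off the drawing: `C[N@+:8](c1ccc(C#N)cc1)([CH2:4][C:5]#[CH:6])[O-:7]>>C[N:8](c1ccc(C#N)cc1)[O:7][CH:6]=[C:5]=[CH2:4]`. As drawn, from left to right, this step is a [2,3] shift of propargylamine N-oxides to O-allenyl hydroxylamines. In the reactant, N8 carries a formal positive charge and four different groups: a methyl group, an aryl ring with a cyano group para to the nitrogen, the oxygen O7 with its formal negative charge, and the methylene carbon C4. As drawn, N8 is a stereocentre with a defined configuration. C4 bears two hydrogens and is bonded to C5, and C5 is joined to the terminal carbon C6 by a triple bond. C6 bears one hydrogen. Now take the bonds at these atoms in turn. C6-O7 forms, joining the terminal carbon to the oxygen. C4-N8 breaks, detaching the methylene carbon from the nitrogen. The triple bond C6-C5 drops to a double bond, and C5-C4 rises to a double bond. What is new in the product is an allene of C4, C5 and C6, with C5 bearing a double bond to each neighbour. C6 now bears O7, C4 is a methylene end, and N8 and O7 carry no formal charge.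

Both barriers start from the reactant at its lowest located minimum; B3LYP-D3(BJ)/def2-SVP is the level of geometries, harmonic frequencies and energies alike; the gas is ideal, 1 atm, 298.15 K; in this class one molecule passes through the saddle point. To the electronic barrier are added the changes in zero-point energy and thermal enthalpy and the entropy term, which is minus the temperature times the change in entropy. A correction of -2.1 kcal/mol leads from this step's barrier of 12.1 kcal/mol in electronic energy to 10.0 kcal/mol in free energy. One molecule keeps its translation and nearly all its rotation: the entropy term alone comes to -0.5 kcal/mol. The median of the corrections over 36 counted steps of this class is -1.8 kcal/mol; between -2.1 kcal/mol and -0.8 kcal/mol lie four of five; the step told here lies at the lower end of that range. To estimate a further step of this class, take 1.8 kcal/mol off its electronic barrier and expect to be within 1.0 kcal/mol, as for at least four in five counted steps. For this step the median correction gives 10.3 kcal/mol, the computed barrier 10.0 kcal/mol: a gap of 0.3 kcal/mol, inside the margin. B3LYP-D3(BJ)/def2-SVP puts this step's electronic barrier too low: on the same geometries ωB97M-V/def2-TZVP gives 21.8 kcal/mol.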